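`[CH3:3][OH:7].C[C:4](c1ccoc1)=[O:5]>>[CH2:3]=[O:7].C[C@@H:4](c1ccoc1)[OH:5]`

`[CH3:3][OH:7].C[C:4](c1c(F)c(F)c(F)c(F)c1F)=[O:5]>>[CH2:3]=[O:7].C[C@H:4](c1c(F)c(F)c(F)c(F)c1F)[OH:5]`

Each of the two reactions drawn here, read from left to right, is an uncatalysed transfer of two hydrogens from an alcohol to a carbonyl group.

The single change between the two structures is the ring group on C4: a 3-furyl group in the 3-furyl member, a pentafluorophenyl group in the pentafluorophenyl member. The 3-furyl group is a furan ring of five atoms, four carbons and one oxygen, and the ring carbon that carries the ketone is one atom away from that ring oxygen. The pentafluorophenyl group is a benzene ring of six carbons; one carries the ketone, and each of the other five carries a fluorine.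

Both members share the partner, methanol: C3 is its carbon, O7 its oxygen, with H3 on C3 and H7 on O7. The other molecule is a methyl ketone, with C4 as the carbonyl carbon and O5 as the carbonyl oxygen. C4 carries the methyl group and the ring group.

Bond changes, same for both members: H3-C3 breaks and H3-C4 forms, so H3 ends up on the carbonyl carbon. O7-H7 breaks and H7-O5 forms, so H7 ends up on the carbonyl oxygen. C3-O7 rises to a double bond, and C4-O5 drops to a single bond.

Worth keeping straight: the changed group sits directly on C4, the atom that takes up H3, and none of its own bonds forms or breaks.

Products: formaldehyde, from C3 and O7, and a secondary alcohol whose C4 carries the methyl group, the ring group, the former H3 and O5, with the former H7 on O5.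

Both media use one set of geometries, optimised in the gas phase; gaps of 1.0 kcal/mol or less are left uncalled; the kind of energy and the level stay the same throughout: electronic energy, at B3LYP-D3(BJ)/def2-SVP; both members' barriers are counted from the separated molecules.

In the gas phase the barrier is 26.0 kcal/mol for the 3-furyl member and 23.5 kcal/mol for the pentafluorophenyl member, a gap of 2.5 kcal/mol with the pentafluorophenyl member as the lower.

The barriers in a conductor-like polarizable continuum model of toluene are 27.6 kcal/mol for the 3-furyl member and 24.9 kcal/mol for the pentafluorophenyl member; the gap is 2.7 kcal/mol, and the lower barrier is the pentafluorophenyl member's.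

The change from the gas phase to the conductor-like model of toluene moves the 3-furyl member's barrier by +1.6 kcal/mol and the pentafluorophenyl member's by +1.4 kcal/mol; the gap between the two, counted as the pentafluorophenyl member's barrier less the 3-furyl member's, changes from -2.5 kcal/mol to -2.7 kcal/mol, by 0.2 kcal/mol.

Over 257 counted pairs, made of 234 reactions of this class, barriers move by 1.4 kcal/mol in the median, gaps by 0.2 kcal/mol, each taken without its sign; in eight of ten pairs the gap moves by 0.5 kcal/mol at most; of the 139 pairs with a called gap in the gas phase the order is the same in the conductor-like model of toluene for 124, the other way round for none and too close to call for 15; this pair is one of those counted.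

Turning to a further pair of the class, take the gap in the gas phase as the estimate of the gap in the conductor-like model of toluene, usually to within 0.5 kcal/mol; the barriers themselves move at least twice as far: 1.4 kcal/mol in the median against 0.2 kcal/mol; how true the continuum model is lies outside these numbers.

With 0.2 kcal/mol, the move of this pair's gap lies within the allowance of 0.5 kcal/mol; and the order stands: the lower barrier is the pentafluorophenyl member's in the gas phase and in the conductor-like model of toluene.

How often such an estimate holds was counted on some computed cases of the class; for further cases it may hold less often.

Outside that comparison, on the same geometries, the more reliable ωB97M-V/def2-TZVP gives gas-phase barriers of 34.6 kcal/mol for the 3-furyl member and 32.2 kcal/mol for the pentafluorophenyl member.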